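`COC(=O)[C:4](/[CH:5]=[N:8]/C1CCC1)=[N+:9]=[N-:3]`

One bond has to be made, N8-N3, and none has to be broken, in `COC(=O)[C:4](/[CH:5]=[N:8]/C1CCC1)=[N+:9]=[N-:3]>>COC(=O)[c:4]1[cH:5][n:8](C2CCC2)[n:3][n:9]1`. As drawn, from left to right, this step is a ring closure of an alpha-diazoimine to a 1,2,3-triazole. In the reactant, C4 is the diazo carbon: it bears the methyl ester group, is doubly bonded to N9 and is singly bonded to C5. N9 is the central nitrogen of the diazo group and carries a formal positive charge, while N3 is its terminal nitrogen and carries a formal negative charge. C5 bears one hydrogen and is doubly bonded to the imine nitrogen N8, which bears the cyclobutyl group. The five atoms N3, N9, C4, C5 and N8 form an open chain with N3 and N8 at its ends. N8-N3 forms between these two ends, N8-C5 and C4-N9 drop to single bonds, and C5-C4 rises to a double bond. The product has a new five-membered ring of C4, C5, N8, N3 and N9, with the ester group on C4, the hydrogen on C5 and the cyclobutyl group on N8, and its ring nitrogens N3 and N9 have no formal charge. Gas phase, electronic energies, barriers from the reactant at its lowest located minimum; the geometries come from B3LYP-D3(BJ)/def2-SVP. Between B3LYP-D3(BJ)/def2-SVP and B3LYP-D3(BJ)/def2-TZVP this step's barrier moves by +0.7 kcal/mol: from 7.7 kcal/mol to 8.4 kcal/mol. Among the 80 steps of its class computed alike the median move is +1.0 kcal/mol; between +0.5 kcal/mol and +1.3 kcal/mol lie eight of ten: this step lies inside that span. For a next step computed alike expect the barrier at B3LYP-D3(BJ)/def2-TZVP within 0.5 kcal/mol of its barrier at B3LYP-D3(BJ)/def2-SVP plus the class's median: the sum lay that near in eight of ten or more of the steps counted. Left as it stands, this step's 7.7 kcal/mol at B3LYP-D3(BJ)/def2-SVP lies 0.7 kcal/mol from its barrier at B3LYP-D3(BJ)/def2-TZVP; adding the median gives 8.7 kcal/mol and leaves 0.3 kcal/mol: within the allowance. This step is itself among the 80 steps counted.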